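What has to happen to the bonds in `O=[C:7]1[O:2][C@@H:11]2[CH:6]=[CH:5][C@@:10]1(Cl)[CH:8]=[C:9]2c1cccs1>>O=[C:7]=[O:2].Cl[c:10]1[cH:5][cH:6][cH:11][c:9](-c2cccs2)[cH:8]1`?

Two bonds have to be broken, C10-C7 and C11-O2, and each bond that is made is a second bond laid over a single bond already present.

The step drawn here, read from left to right, is a retro-Diels-Alder loss of carbon dioxide from the bicyclic adduct of a 2-pyrone and an alkyne.

Look at the reactant `O=[C:7]1[O:2][C@@H:11]2[CH:6]=[CH:5][C@@:10]1(Cl)[CH:8]=[C:9]2c1cccs1` as drawn. Its bridgehead atoms are C10 and C11, and three bridges join them. Two of these are two-carbon bridges: C5 and C6 carry a double bond, and so do C8 and C9. The third is a cyclic ester bridge, in which C7 is bonded to C10 and to O2, and O2 is bonded to C11. C7 also carries a carbonyl oxygen. At the bridgeheads, C10 bears a chlorine atom and C11 bears a hydrogen. The other substituent stands on C9, a thiophene ring attached through the carbon next to its sulfur.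

Breaking C10-C7 and C11-O2 releases the whole ester bridge as carbon dioxide, `O=[C:7]=[O:2]`, in which O2-C7 rises to a double bond and C7 has a double bond to each oxygen. The six carbons left behind make up the new benzene ring of `Cl[c:10]1[cH:5][cH:6][cH:11][c:9](-c2cccs2)[cH:8]1`, where C10 now bears only its chlorine as a substituent, C11 only its hydrogen, and C8 stands between the chlorine-bearing carbon and the thiophene-bearing one.

The geometries come from B3LYP-D3(BJ)/def2-SVP; the barriers, electronic energies in the gas phase, count from the reactant at its lowest located minimum.

Between B3LYP-D3(BJ)/def2-SVP and B3LYP-D3(BJ)/def2-TZVP this step's barrier moves by -1.6 kcal/mol: from 15.3 kcal/mol to 13.7 kcal/mol.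

That move has a median of -1.6 kcal/mol in its class (357 steps computed alike) and runs from -2.0 kcal/mol to -1.3 kcal/mol in eight of ten: this step lies inside that span.

Take the barrier at B3LYP-D3(BJ)/def2-SVP of a next step computed alike and add the median of its class; the barrier at B3LYP-D3(BJ)/def2-TZVP should lie within 0.4 kcal/mol of that: the sum lay that near in eight of ten or more of the steps counted.

If nothing is added, this step's barrier at B3LYP-D3(BJ)/def2-SVP is 1.6 kcal/mol off the one at B3LYP-D3(BJ)/def2-TZVP; the class's median added gives a sum of 13.7 kcal/mol, 0.0 kcal/mol away: within the allowance.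

This step belongs to the 357 steps counted.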